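What would one make of `C=N` and `CNOC` giving `CNCONC`? The forecaster pictured the imine slipping into the carbon-oxygen bond of the ether in a single motion. It reasoned that the methyl group would change hands between two heteroatoms set close to each other in a ring of four.

What do the drawn structures themselves say? The labelled reaction is `[NH:2]=[CH2:9].CN[O:3][CH3:6]>>CN[O:3][CH2:9][NH:2][CH3:6]`. C6-N2 forms, C9-O3 forms and C6-O3 breaks. The double bond C9-N2 drops to a single bond. The four reacting atoms N2, C9, O3 and C6 make up a ring of four atoms at the transition state, and the product is one molecule.

How high did the forecaster put the barrier? The forecaster argued that a methyl group would want to be displaced from the back, in a straight line. It reasoned that the small ring would force a bent, front-side arrangement at the methyl carbon. The forecaster thought that breaking a sigma bond and the imine pi bond in one motion should add to the cost. It expected some help from the amino nitrogen next to the oxygen, which should make that oxygen leave more readily. The forecaster concluded that this help could not make up for the four-centre arrangement, so that the barrier should be very high.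

Where did the forecaster place the transition state? The forecaster reasoned that two sigma bonds would be won against one sigma bond and a weaker pi bond, so that the product should lie below the reactants. With a high barrier and that release of energy, it expected a central transition state.

What lengths did the forecaster foresee? The forecaster pictured the methyl carbon about equally distant from oxygen and nitrogen, with both partial bonds expected to be stretched beyond single bonds. It guessed that the breaking bond would be the shorter of the two, since it thought the transfer would still be partly on the reactant side.

On what footing do the numbers stand?

Bond orders (Wiberg, IAO basis) and IAO charges are ours, at B3LYP-D3(BJ)/def2-SVP on the geometries of the RGD1 data set. The saddle point and the energies are that set's own: electronic energies at B3LYP-D3/TZVP in the gas phase, each side as the set optimised it, each molecule on its own. The set assigned the saddle point to this reaction with a trained classifier, and it reports no path followed from it at a DFT level.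

What does the ring look like at the saddle point? The calculation gives lengths of 2.11 Å for C6-N2 and 2.10 Å for C9-O3 and 2.17 Å for C6-O3 at the transition state. On the two bonds to O3: C6-O3 at the transition state, 2.17 Å, is longer than C9-O3, 2.10 Å.

How much bonding do these contacts carry? The calculation gives a C6-N2 bond order of 0.43 at the transition state, a C9-O3 bond order of 0.29 and a C6-O3 bond order of 0.41. The imine bond shows a C9-N2 bond order of 1.66.

How far has each bond come? In shares of the change between reactant and product: C6-N2 has made 42% of its change in bond order, and C9-O3 has made 32% of its change in bond order. For the breaking bond, C6-O3 has made 59% of its change in bond order. On the two bonds at oxygen: at the transition state, C9-O3 is less advanced than C6-O3. Over all three, the three forming and breaking bonds have made 44% of their change in bond order on average at the transition state, and the calculation gives a synchronicity of 0.83 at the transition state.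

Where does the charge sit? The calculation finds C6 with a charge of -0.27 e at the transition state and O3 with a charge of -0.42 e. Across the ring it finds C9 with a charge of -0.05 e and N2 with a charge of -0.39 e.

What are the energies? The calculation gives a 63.8 kcal/mol barrier above the separate reactants. For the step as a whole it gives a -22.1 kcal/mol reaction energy. For the way back it gives a reverse barrier above the product that comes to 85.9 kcal/mol.

What became of the forecast, item by item? On the barrier: the blind forecast of 55.0 kcal/mol for the barrier was 8.8 kcal/mol too low. On the position of the saddle point: the blind forecast that the transition state would be central holds: the saddle point is central. On the forming bond to the methyl carbon: the blind forecast of 2.05 Å for C6-N2 at the transition state was 0.06 Å too short, which counts as a hit. On the breaking bond: the forecast of 1.95 Å for C6-O3 was 0.22 Å too short. A second calculation, at the more reliable ωB97M-V/def2-TZVP//B3LYP-D3(BJ)/def2-SVP and with each molecule at its lowest located minimum, gives this step a forward barrier of 73.8 kcal/mol.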